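`CCC(=O)C[S:7][O:5][CH2:9][C:4]#[CH:2]`

The ring in which the bonds change has five atoms, S7, O5, C9, C4 and C2, and it closes in the reaction `CCC(=O)C[S:7][O:5][CH2:9][C:4]#[CH:2]>>CCC(=O)C[S@:7]([CH:2]=[C:4]=[CH2:9])=[O:5]`. The reaction is an isomerisation of one open-chain molecule: no atom enters or leaves, and neither side carries a formal charge as drawn. In the reactant, the divalent sulfur S7 is bonded to O5 and to a methylene carbon. That methylene carbon stands next to a ketone carbonyl group, and the far side of the carbonyl carbon carries an ethyl group. O5 is bonded to the methylene carbon C9, and C9 is bonded to C4, an inner alkyne carbon. The alkyne end, C2, bears one hydrogen. At the sulfur and the alkyne end, C2-S7 forms, and at the other side of the ring, C9-O5 breaks. O5-S7 rises to a double bond, C4-C9 rises to a double bond, and the triple bond C2-C4 drops to a double bond. The product has an allene chain of C2, C4 and C9 attached through C2 to sulfur, and C9 is now its terminal methylene end.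

As drawn, this reaction is a [2,3]-sigmatropic rearrangement of a propargylic sulfenate to an allenyl sulfoxide; a card (the numbers of one class's reactions, counted together) of that class is counted over 38 such reactions that we have computed ourselves; they all start from a prop-2-ynyl sulfenate whose sulfur stands on a CH2 group. At ωB97M-V/def2-TZVP//B3LYP-D3(BJ)/def2-SVP in the gas phase, all energies are electronic; a barrier counts from the minimum at the reactant end of the path. The barriers on the card centre on a median of 23.1 kcal/mol and, for eight of ten, stay between 22.3 kcal/mol and 24.0 kcal/mol. How far the median of the others carries as an estimate, the members show: left out in turn and given it, they are missed by 0.5 kcal/mol on the mean; for 100% of them it lies within two kcal/mol. For this reaction, left out of the count, the card says 23.1 kcal/mol. This reaction's barrier from the calculation itself is 24.0 kcal/mol. Among the card's barriers this one lies at the upper edge of the span that holds eight of ten, within 0.1 kcal/mol of that end. The estimate came out 0.9 kcal/mol too low, a miss larger than the card's mean error of 0.5 kcal/mol. At the saddle point, C2-S7 measures 2.27 Å to 2.37 Å in eight of ten of the card's reactions, 2.31 Å by the card's estimate and 2.34 Å in the calculation; C9-O5 measures 1.83 Å to 1.94 Å in eight of ten of the card's reactions, 1.87 Å by the card's estimate and 1.91 Å in the calculation.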